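In `C[C:5](C)([SiH3:8])[C:1]#[N:2]>>C[C:5](C)=[C:1]=[N:2][SiH3:8]` the bonds to make and break are these: Si8-N2 forms and Si8-C5 breaks. Read the left side slowly. C5 carries two methyl groups, the silyl group and the cyano group, and that cyano group is C1 triple-bonded to N2. Where does silicon end up? On the right it is bonded to N2, with C1 standing between its old carbon and its new nitrogen. What else must change in the drawing? C5-C1 rises to a double bond, and C1-N2 drops from a triple to a double bond. As drawn, from left to right, this step is a 1,3 shift of silicon from carbon to nitrogen in alpha-silyl nitriles.

Now you have the step on the board, and some things stay open. How high is its barrier at the level where its structures were found? How far does that number differ at other levels? And what separates the reactant from the product at each of them? Here is how the structures came about: the saddle point and the minima on both sides were optimised at B3LYP-D3(BJ)/def2-SVP, and each other level you will meet today is a single point on those geometries. Before any energy, you need the convention: the setting, unless another is named: electronic energy, B3LYP-D3(BJ)/def2-SVP, the gas phase, with a barrier measured from the reactant at its lowest located minimum.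

Let us take the shifts ahead of the barriers themselves, one level at a time. Begin with the basis set alone, keeping the same functional. Going from B3LYP-D3(BJ)/def2-SVP to B3LYP-D3(BJ)/6-31G(d)//B3LYP-D3(BJ)/def2-SVP, in electronic energy in the gas phase, moves the barrier, counted from the reactant at its lowest located minimum, by 0.3 kcal/mol: the two values count as about the same. Now hold the basis set and change the functional. Going from B3LYP-D3(BJ)/def2-SVP to PBE0-D3(BJ)/def2-SVP//B3LYP-D3(BJ)/def2-SVP, in electronic energy in the gas phase, lowers the barrier, counted from the reactant at its lowest located minimum, by 2.0 kcal/mol. What about a level with another functional and another basis set? Going from B3LYP-D3(BJ)/def2-SVP to ωB97M-V/def2-TZVP//B3LYP-D3(BJ)/def2-SVP, in electronic energy in the gas phase, lowers the barrier, counted from the reactant at its lowest located minimum, by 1.2 kcal/mol. And one more level of that kind? Going from B3LYP-D3(BJ)/def2-SVP to ωB97X-D/6-311+G(d,p)//B3LYP-D3(BJ)/def2-SVP, in electronic energy in the gas phase, raises the barrier, counted from the reactant at its lowest located minimum, by 2.9 kcal/mol.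

Those were differences; what are the barriers themselves? Keep the same order of levels, starting from the level of the geometry. Your starting value is a 52.4 kcal/mol barrier at B3LYP-D3(BJ)/def2-SVP in the gas phase, in electronic energy, above the reactant at its lowest located minimum. With the basis set changed, the calculation gives a 52.1 kcal/mol barrier at B3LYP-D3(BJ)/6-31G(d)//B3LYP-D3(BJ)/def2-SVP in the gas phase, in electronic energy, above the reactant at its lowest located minimum. The change of functional gives you a 50.4 kcal/mol barrier at PBE0-D3(BJ)/def2-SVP//B3LYP-D3(BJ)/def2-SVP in the gas phase, in electronic energy, above the reactant at its lowest located minimum. Next comes a 51.2 kcal/mol barrier at ωB97M-V/def2-TZVP//B3LYP-D3(BJ)/def2-SVP in the gas phase, in electronic energy, above the reactant at its lowest located minimum. The final level of the series shows a 55.3 kcal/mol barrier at ωB97X-D/6-311+G(d,p)//B3LYP-D3(BJ)/def2-SVP in the gas phase, in electronic energy, above the reactant at its lowest located minimum.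

Now the reaction energies, taken in the same order. What separates the reactant from the product at the level of the geometry? You find a 6.3 kcal/mol reaction energy at B3LYP-D3(BJ)/def2-SVP in the gas phase, in electronic energy, between the reactant and the product, each at its lowest located minimum. The next level shows an 8.2 kcal/mol reaction energy at B3LYP-D3(BJ)/6-31G(d)//B3LYP-D3(BJ)/def2-SVP in the gas phase, in electronic energy, between the reactant and the product, each at its lowest located minimum. Then comes a 7.0 kcal/mol reaction energy at PBE0-D3(BJ)/def2-SVP//B3LYP-D3(BJ)/def2-SVP in the gas phase, in electronic energy, between the reactant and the product, each at its lowest located minimum. After that you have a 9.1 kcal/mol reaction energy at ωB97M-V/def2-TZVP//B3LYP-D3(BJ)/def2-SVP in the gas phase, in electronic energy, between the reactant and the product, each at its lowest located minimum. The series closes with a 10.9 kcal/mol reaction energy at ωB97X-D/6-311+G(d,p)//B3LYP-D3(BJ)/def2-SVP in the gas phase, in electronic energy, between the reactant and the product, each at its lowest located minimum.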